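What can be read off the structures before any number is asked for? The reactant `C[C:6](=[O:2])/[C:3](N)=[CH:4]/O` is a chain of four reacting atoms, O2, C6, C3 and C4. C6 carries a methyl group and the carbonyl oxygen O2. C3 bears an amino group. C4, the end of the chain, holds a hydroxyl group and one hydrogen. In the product `C[C:6]1=[C:3](N)[C@H:4](O)[O:2]1` these four atoms make up a ring. One new bond is needed for that: C4-O2 forms. In the drawing C6-O2 drops to a single bond, C3-C4 drops to a single bond, and C6-C3 rises to a double bond. The amino group then stands on the ring's double bond, and the hydroxyl group stands on a carbon with four single bonds.

What would one say from these drawings alone? The forecaster reasoned that one bond forms while the double bonds shift in the same motion, so it expected a passage over one transition state with no intermediate. The forecaster judged the closure to be the unfavourable direction, since the amino and hydroxyl groups should stabilise the open chain and should do less for the ring. From that it expected a transition state that looks like the product. The forecaster thought the same stabilisation of the open chain should push the barrier upward, and that the methyl group would add nothing of note.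

Two conventions have to be fixed before the path can be followed. On the energies: energies are given in electronic energy at B3LYP-D3(BJ)/def2-SVP in the gas phase, unless something else is named, and a barrier is counted from the minimum at the reactant end of the path. On the bonds: by bond order is meant the Wiberg bond order in the IAO basis.

The contact to watch is the one between the carbonyl oxygen and the chain's end carbon. How close are they on the way up, and what has that cost? The calculation gives a point there: 27% into the stretch of the path in which the bonds change, the electronic energy at B3LYP-D3(BJ)/def2-SVP in the gas phase stands at 40.3 kcal/mol above the minimum at the reactant end of the path; C4-O2 is 2.16 Å long (bond order 0.23).

Where is the top, then? The calculation places it plainly: the transition state comes at 49% of the stretch of the path in which the bonds change. On where that stands among the bond changes: the blind forecast that the transition state would be late does not hold: judged by how far the bond changes have come, the transition state is central.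

How high is it? For the summit the calculation gives a barrier of 44.5 kcal/mol in electronic energy above the minimum at the reactant end of the path at B3LYP-D3(BJ)/def2-SVP in the gas phase. Single-point energies on the same geometries give a barrier of 42.3 kcal/mol in electronic energy above the minimum at the reactant end of the path at ωB97M-V/def2-TZVP//B3LYP-D3(BJ)/def2-SVP in the gas phase. On the height: the blind forecast of 43.0 kcal/mol for the barrier in electronic energy above the minimum at the reactant end of the path at B3LYP-D3(BJ)/def2-SVP in the gas phase came out 1.5 kcal/mol too low, which counts as a hit.

Beyond the top, the question is what the ring bond looks like at the end of the stretch, and where the energy stands there. According to the calculation, 98% into the stretch of the path in which the bonds change, the electronic energy at B3LYP-D3(BJ)/def2-SVP in the gas phase stands at 35.6 kcal/mol above the minimum at the reactant end of the path; C4-O2 is 1.52 Å long (bond order 0.82).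

One question is left, whether the bond changes come as one event or several. On the course of the path: the blind forecast that the path would run in one stage holds: along the path the bonds change in one stage.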